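The ring on the left of the reaction `c1ccc([C:6]2=[N:9][C@H:8](C3CC3)[CH2:5]2)cc1>>c1ccc([C:6](/[N:9]=[CH:8]\C2CC2)=[CH2:5])cc1` has four atoms: C5, C6, N9 and C8. C6 bears a phenyl group and is doubly bonded to N9. C8 bears a cyclopropyl group and one hydrogen, and C5 is a methylene group that links C8 back to C6. As drawn, from left to right, this step is a four-electron ring opening of a 1-azetine. Read from left to right, C5-C8 breaks, so the ring opens. C5-C6 rises to a double bond, and N9-C8 rises to a double bond, while C6-N9 drops to a single bond. The result is an open chain: C6 keeps its phenyl group and now carries a terminal methylene group, and N9 connects it to C8, which keeps the cyclopropyl group and its hydrogen.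

The saddle point between these two sides and the minima on both sides were optimised at B3LYP-D3(BJ)/def2-SVP. Every other level enters as a single point on those geometries. Three questions are open. How high is the barrier at the level of the geometry? What do the other levels give for this same saddle point? And how far does each of their barriers lie from the first number?

To begin with the energies, unless something else is named, an energy here is an electronic energy at B3LYP-D3(BJ)/def2-SVP in the gas phase, and a barrier is counted from the reactant at its lowest located minimum. The calculation gives a barrier of 36.6 kcal/mol in electronic energy above the reactant at its lowest located minimum at B3LYP-D3(BJ)/def2-SVP in the gas phase. Next come the single points, level by level. The first of them yields a barrier of 39.9 kcal/mol in electronic energy above the reactant at its lowest located minimum at M06-2X/def2-TZVP//B3LYP-D3(BJ)/def2-SVP in the gas phase. The second yields a barrier of 39.0 kcal/mol in electronic energy above the reactant at its lowest located minimum at PBE0-D3(BJ)/def2-TZVP//B3LYP-D3(BJ)/def2-SVP in the gas phase. The third yields a barrier of 42.6 kcal/mol in electronic energy above the reactant at its lowest located minimum at ωB97X-D/def2-SVP//B3LYP-D3(BJ)/def2-SVP in the gas phase.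

The ring and the open chain can also be compared directly, with the saddle point left aside. What separates the two sides at each level? The comparison starts from a reaction energy in electronic energy between the separate, relaxed molecules of the two sides at B3LYP-D3(BJ)/def2-SVP in the gas phase that comes to -4.6 kcal/mol. The first single point brings a reaction energy in electronic energy between the separate, relaxed molecules of the two sides at M06-2X/def2-TZVP//B3LYP-D3(BJ)/def2-SVP in the gas phase that comes to -2.2 kcal/mol. The second brings a reaction energy in electronic energy between the separate, relaxed molecules of the two sides at PBE0-D3(BJ)/def2-TZVP//B3LYP-D3(BJ)/def2-SVP in the gas phase that comes to 0.1 kcal/mol. The third brings a reaction energy in electronic energy between the separate, relaxed molecules of the two sides at ωB97X-D/def2-SVP//B3LYP-D3(BJ)/def2-SVP in the gas phase that comes to 1.1 kcal/mol.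

That leaves the last question, the distance of each barrier from the number at the level of the geometry, taken in the same order as before. In electronic energy in the gas phase, the change from B3LYP-D3(BJ)/def2-SVP to M06-2X/def2-TZVP//B3LYP-D3(BJ)/def2-SVP raises the barrier, counted from the reactant at its lowest located minimum, by 3.3 kcal/mol. Next, in electronic energy in the gas phase, the change from B3LYP-D3(BJ)/def2-SVP to PBE0-D3(BJ)/def2-TZVP//B3LYP-D3(BJ)/def2-SVP raises the barrier, counted from the reactant at its lowest located minimum, by 2.4 kcal/mol. Finally, in electronic energy in the gas phase, the change from B3LYP-D3(BJ)/def2-SVP to ωB97X-D/def2-SVP//B3LYP-D3(BJ)/def2-SVP raises the barrier, counted from the reactant at its lowest located minimum, by 5.9 kcal/mol.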